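The reactant `C[CH:8]([CH2:3][OH:5])C[C:9](=[O:4])C#N` carries two functional ends on a short carbon chain. C8 is a carbon with a methyl group, one hydrogen, a methylene link toward the carbonyl carbon, and the hydroxymethyl arm made of C3, O5 and H5. C9 is the carbonyl carbon: it holds the oxygen O4 and a cyano group. With labels the step is `C[CH:8](C[C:9](C#N)=[O:4])[CH2:3][OH:5]>>C[CH:8]1C[C:9]1(C#N)[OH:4].[O:5]=[CH2:3]`.

Which bonds must change? C8-C9 forms and closes a ring of three carbons. O4-H5 forms, which turns the carbonyl oxygen into a hydroxyl group. C8-C3 breaks and O5-H5 breaks, and the fragment of C3 and O5 leaves as `[CH2:3]=[O:5]`. C3-O5 rises to a double bond, and C9-O4 drops to a single bond. The reacting atoms H5, O5, C3, C8, C9 and O4 form a ring of six atoms in the transition state.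

What would one expect from the structures alone? The forecaster reasoned that a carbon-carbon bond is given up for one that closes a three-membered ring, so that the energy won back by bond formation should be poor. It reasoned that the cyano group and the methyl group would help only slightly. The forecaster thought that the gas phase would offer no help to the moving hydrogen, and it therefore expected a costly climb.

On the sequence, the forecaster pictured C3 departing from C8 while the ring closure would come at the end. The forecaster argued that the products should lie above the reactant, so that the cyclopropane geometry would have to be almost reached at the top. It expected one continuous passage to the products despite the uneven timing.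

Two conventions come before the numbers. For the energies, what follows is electronic energy at B3LYP-D3(BJ)/def2-SVP in the gas phase wherever nothing else is named, with each barrier counted from the minimum at the reactant end of the path. For the bonds, by bond order is meant the Wiberg bond order in the IAO basis, by charge the IAO charge.

Where do the four forming and breaking bonds stand at the start of the stretch? The place to look is the distance between C8 and C9 and the position of H5 between its two oxygens: at 1% of the stretch of the path in which the bonds change the electronic energy at B3LYP-D3(BJ)/def2-SVP in the gas phase is 28.6 kcal/mol above the minimum at the reactant end of the path, with C8-C9 at 2.22 Å (bond order 0.08), O4-H5 at 1.75 Å (0.07), C8-C3 at 1.77 Å (0.88), O5-H5 at 0.97 Å (0.79).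

The next thing to look at is the middle of the stretch, again with the two carbon-carbon distances and the two oxygen-hydrogen distances side by side. There, at 49% of that stretch the energy is 56.9 kcal/mol, with C8-C9 at 2.01 Å (bond order 0.32), O4-H5 at 1.39 Å (0.24), C8-C3 at 2.26 Å (0.48), O5-H5 at 1.04 Å (0.61).

Where does the top lie? The calculation finds that the transition state comes at 55% of the stretch of the path in which the bonds change. On the position of the transition state: the blind forecast that the transition state would be late does not hold: judged by how far the bond changes have come, the transition state is central.

How high is the top? The calculation gives a barrier of 58.6 kcal/mol in electronic energy above the minimum at the reactant end of the path at B3LYP-D3(BJ)/def2-SVP in the gas phase. On the same geometries, the second level gives a barrier of 63.4 kcal/mol in electronic energy above the minimum at the reactant end of the path at ωB97M-V/def2-TZVP//B3LYP-D3(BJ)/def2-SVP in the gas phase. On the height: the blind forecast of 50.0 kcal/mol for the barrier in electronic energy above the minimum at the reactant end of the path at B3LYP-D3(BJ)/def2-SVP in the gas phase came out 8.6 kcal/mol too low.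

How does the hydrogen travel between its two oxygens? The calculation finds that along the path O5-H5 and O4-H5 change together.

What of the two carbon-carbon bonds? On their sequence: the blind forecast that C8-C3 would change before C8-C9 along the path has the numbers leaning for it: they put C8-C3 ahead, though not by enough on every measure for a firm call.

Does the passage divide into parts? On the shape of the path: the forecast that the path would run in one stage holds: along the path the bonds change in one stage.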